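Two bonds are at stake in `O1c2c(C)cc(cc2C=C([C@@H]1C(F)(F)F)[C:4](=O)[O-:6])CC.C[CH2:9][Br:8]>>c12c(C=C([C@@H](O1)C(F)(F)F)[C:4](=O)[O:6][CH2:9]C)cc(cc2C)CC.[Br-:8]`: O6-C9 forms and C9-Br8 breaks. In kind, the step is a displacement of halide from an alkyl halide by a carboxylate. Let us read the drawing. The negative charge sits on O6 of the carboxylate. C4 is attached to a ring carbon of the double bond, and the neighbouring ring carbon bears the trifluoromethyl group. C9 is the methylene carbon of the bromoethane, bonded to Br8. In the products O6 is bonded to C9 in an ethyl ester, and Br8 stands alone as bromide with the negative charge.

So the questions on the board are plain. How high is the saddle point between these two pictures? And once we have a number, what kind of energy is it, and from where do we count it?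

We need a convention before any number goes up: energies are gas-phase electronic energy, measured from the separate molecules, where nothing else is named. A neural network potential named OrbMol v2 gave energies and structures. For our step the calculation returns a 3.3 kcal/mol barrier in electronic energy above the separate molecules. The barrier rests on one initial conformer.

Now we turn from the bare electronic energy to free energy. The low modes need a word here: the treatment after Grimme gives each vibration an entropy between that of a harmonic oscillator and that of a free rotor, and the softer the vibration, the closer to the rotor, while zero-point energy and enthalpy stay harmonic. On the scale of free energy (Grimme's treatment of low modes, at 298 K and 1 atm), the barrier from the isolated molecules is 12.8 kcal/mol above its value in electronic energy. The board now carries a 16.1 kcal/mol barrier in free energy above the isolated molecules.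

Next question: from where do we count? Two partners offer two zeros, and the calculation has both. Counting from the partners' complex instead of the isolated molecules adds 12.6 kcal/mol to the electronic barrier. Written out, the saddle point carries a 15.9 kcal/mol barrier in electronic energy above the two partners' complex. Beside it we write a 16.9 kcal/mol barrier in free energy above the complex of the two partners. The potential stands in for ωB97M-V/def2-TZVPD.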